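Student: What happens, bond by bond, in `O=C1CC[N+:1](=[CH2:2])[N-:9]1.[CH2:7]=[O:6]>>O=C1CC[N:1]2[CH2:2][CH2:7][O:6][N:9]12`?

Tutor: Let us begin with the groups on the reacting atoms. Partner A is `[CH2:2]=[N+:1]1CCC(=O)[N-:9]1`, which bears N1, C2 and N9, and partner B is `[CH2:7]=[O:6]`, which bears O6 and C7. In partner A, N1 carries the positive formal charge and a double bond to C2, while N9 carries the negative formal charge. The ring carbonyl group sits directly on N9, and a ring methylene group sits on N1. In partner B, C7 is double-bonded to O6. C2 and C7 each carry two hydrogens and no other group. Partner A as drawn is a five-membered ring.

Now compare the two sides of the arrow. Two bonds form: C2-C7 and N9-O6. C2-N1 drops to a single bond, and C7-O6 drops to a single bond. The step drawn here, read from left to right, is a 1,3-dipolar cycloaddition of an azomethine imine to a carbonyl group. This way round is computed here as a rival to the other one; whether partners of these two kinds take it in an experiment is not said here.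

That leaves several open questions. Does an intermediate stand between the two ends? Which new bond comes further at the saddle point? Which partner gives up charge? What does the bending of each partner cost?

Take the intermediate: the path runs in one stage, through a saddle point with a single imaginary frequency of 288i cm-1. The optimised structure there has 1.79 Å for C2-C7 and 2.22 Å for N9-O6 at the transition state. The path ends with C2-C7 measuring 1.56 Å at the product end of the path and N9-O6 measuring 1.55 Å.

Lengths alone leave the progress of each bond open, and bond orders help here: by bond order is meant the Wiberg bond order in the IAO basis, by charge the IAO charge, at B3LYP-D3(BJ)/def2-SVP. The saddle point has C2-C7 with a bond order of 0.65 at the transition state and N9-O6 with a bond order of 0.27, while the two drawn double bonds stand at C2-N1 with a bond order of 1.16 and C7-O6 with a bond order of 1.40. C2-C7 has covered 68% of the way to its product bond order, and N9-O6 has covered 33% of the way to its product bond order. Along the path C2-C7 changes before N9-O6. As for the place between the two ends, the transition state is central.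

What about the flow of charge between the molecules? Partner A has given up 0.30 e of charge at the transition state, and partner B has taken up 0.30 e of charge at the transition state.

Now we can ask how high the climb is. Unless something else is named, an energy here is a free energy (harmonic, 1 atm) at ωB97M-V/def2-TZVP on geometries from B3LYP-D3(BJ)/def2-SVP in the gas phase, and a barrier is counted from the separated molecules. The calculation gives a barrier in free energy (harmonic, 1 atm) above the separated molecules at ωB97M-V/def2-TZVP//B3LYP-D3(BJ)/def2-SVP in the gas phase that comes to 30.1 kcal/mol.

The bending cost comes next. The electronic distortion energy of partner A at B3LYP-D3(BJ)/def2-SVP in the gas phase, 22.9 kcal/mol, is larger than that of partner B, 17.9 kcal/mol. The 22.9 kcal/mol of electronic energy to distort partner A, the 17.9 kcal/mol of electronic energy to distort partner B and the electronic interaction energy of -28.8 kcal/mol between them add up to the barrier of 12.0 kcal/mol in electronic energy above the separated molecules at B3LYP-D3(BJ)/def2-SVP in the gas phase.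

Finally, where does the step end? Its end point is a 20.5 kcal/mol reaction energy in free energy (harmonic, 1 atm) between the separate, relaxed molecules of the two sides at ωB97M-V/def2-TZVP//B3LYP-D3(BJ)/def2-SVP in the gas phase.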